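`[H]/N=C\NC[CH2:9][CH:6](O)[OH:5]`

Bonds to make and break, by label: all of them lie among C6, C9 and H6 in `[H]/N=C\NC[CH2:9][CH:6](O)[OH:5]>>[H]/[O+]=[C-:6]/[OH:5].[H]/N=C\NC[CH3:9]`. In this step a carbon-hydrogen bond forms, a carbon-carbon bond breaks, a carbon-hydrogen bond breaks and a carbon-oxygen single bond becomes a double bond; the steps of its class, steps that start from one molecule, taken from two public data sets and computed anew, all share this pattern of bonds between the same elements. In the steps of one class the same bonds change and the same ones share an atom; the members have at most 10 non-hydrogen atoms.

Note to self, reading the drawing: the reactant is one open chain with no ring. At one end stands an imine nitrogen with its hydrogen, double-bonded to a carbon that also bears a hydrogen. That carbon is joined to an amine nitrogen, which carries two methylene carbons in a row, the second of them C9. C9 is joined to C6, the other end of the chain, and C6 bears H6 and two hydroxyl groups, one of them O5 with its hydrogen. H6 passes from C6 to C9: C6-H6 breaks and C9-H6 forms. C6-C9 breaks in the same step, and the one reactant gives two products, `[H]/[O+]=[C-:6]/[OH:5]` and `[H]/N=C\NC[CH3:9]`. At the saddle point three of the four named atoms form a ring and the other one lies outside it. In the small product C6 bears the two oxygens and nothing else, with a formal negative charge, and it is drawn with a double bond to the unlabelled oxygen, which bears a hydrogen and a formal positive charge. In the other product C9 is a methyl carbon, the end of an ethyl group on the amine nitrogen.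

B3LYP-D3(BJ)/def2-SVP for energies, geometries and harmonic frequencies alike, an ideal gas at 298.15 K and 1 atm; in this class one molecule passes through the saddle point, and barriers count from the minimum at the reactant end of the path. A Gibbs free energy of activation adds to the electronic barrier the changes in zero-point energy, thermal enthalpy and, times minus the temperature, entropy. This step's barrier: 74.5 kcal/mol in electronic energy, 70.4 kcal/mol in free energy; the correction is -4.1 kcal/mol. 199 of this class's steps give a median correction of -4.2 kcal/mol; their middle four fifths span -6.1 kcal/mol to -3.2 kcal/mol; the step told here lies inside that range. On a further step of the class take 4.2 kcal/mol off the electronic barrier and keep a margin of 1.9 kcal/mol: that held in at least four of five counted steps. Tried on this step: 74.5 kcal/mol with 4.2 kcal/mol taken off comes to 70.3 kcal/mol; the calculation gives 70.4 kcal/mol: 0.1 kcal/mol off, inside the margin. On the same geometries the more reliable ωB97M-V/def2-TZVP gives this step an electronic barrier of 82.2 kcal/mol.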